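The methyl member: `C/[N:7]=[N+:9](\C)[N-:6]C(=O)C(F)(F)F.C[CH:2]=[CH2:5]>>C[N:7]1[N:9](C)[N:6](C(=O)C(F)(F)F)[C@@H:2](C)[CH2:5]1`. The cyclopropyl member: `C/[N:7]=[N+:9](\C)[N-:6]C(=O)C(F)(F)F.C1CC1[CH:2]=[CH2:5]>>C[N:7]1[N:9](C)[N:6](C(=O)C(F)(F)F)[C@@H:2](C2CC2)[CH2:5]1`.

Taken from left to right as drawn, the one reaction is a 1,3-dipolar cycloaddition of an azimine to an alkene and so is the other.

Same in both members: the azimine `C/[N:7]=[N+:9](\C)[N-:6]C(=O)C(F)(F)F` on the left-hand side, a chain of three nitrogens. N7 carries a methyl group and is double-bonded to N9, the middle nitrogen. N9 carries a second methyl group and the formal plus charge, and N6 carries the formal minus charge and the trifluoroacetyl group. The other molecule on the left-hand side is the alkene, with its double bond between C2 and C5; C5 is the methylene end. In the methyl member this alkene is `C=CC`, in the cyclopropyl member `C=CC1CC1`.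

The right-hand side is one molecule in each case: `C[C@H:2]1[CH2:5][N:7](C)[N:9](C)[N:6]1C(=O)C(F)(F)F` for the methyl member, `C[N:7]1[CH2:5][C@H:2](C2CC2)[N:6](C(=O)C(F)(F)F)[N:9]1C` for the cyclopropyl member. Each has a five-membered ring of three nitrogens and two carbons and carries no formal charges. Two bonds are new on the right-hand side in both members: N7-C5 and N6-C2. No pair of atoms bonded on the left-hand side is separated on the right-hand side. N7-N9 drops to a single bond, and C5-C2 drops to a single bond.

The one changed group stands on C2: a methyl group in the methyl member, a cyclopropyl ring joined through one of its carbons in the cyclopropyl member. On the left-hand side it sits directly on the alkene carbon C2. On the right-hand side it sits directly on the ring carbon C2, now bonded to N6 and C5. On both sides, then, it stands on an atom whose bonds change.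

The reaction energies compared come from the single level B3LYP-D3(BJ)/def2-SVP, for the gas phase; both reaction energies are defined alike: the difference between the separate, relaxed molecules of the two sides, with the left-hand side subtracted; lower means more negative or less positive, and a lower member is named only where the two differ by more than 1.0 kcal/mol; the four numbers rest on the structures optimised at B3LYP-D3(BJ)/def2-SVP, on which the harmonic frequencies are computed at the same level; the conditions behind a free energy are an ideal gas at 1 atm for each molecule, and 298.15 K; both reactions join two molecules into one; the entropy lost with the free motion of two molecules enters only the free energy, with a plus sign.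

Taken in electronic energy, the reaction energy is -49.9 kcal/mol in the methyl member's case and -47.2 kcal/mol in the cyclopropyl member's; the two differ by 2.7 kcal/mol, with the methyl member the lower.

The methyl member has a reaction energy of -30.0 kcal/mol in free energy, the cyclopropyl member one of -27.3 kcal/mol: a difference of 2.7 kcal/mol, and the methyl member lies lower.

On paper, the cyclopropyl member's reaction forwards and the methyl member's backwards add up to an exchange, whose energy is the cyclopropyl member's reaction energy less the methyl member's.

The methyl member's reaction energy shifts by +19.9 kcal/mol between electronic energy and free energy; the cyclopropyl member's shifts by +19.9 kcal/mol; the difference is +2.7 kcal/mol both times: unchanged to the tenth.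

In this class, where 289 pairs of 214 reactions are counted, a reaction energy shifts by 19.2 kcal/mol in the median, a difference by 0.6 kcal/mol (sizes only); eight in ten differences change by 1.0 kcal/mol at most; a lower member is named in electronic energy in 224 pairs; in free energy that member stays lower in 208, gives way in none, and the call is too close in 16; this pair is part of that count.

If a further pair from the class is to be judged, the difference in electronic energy serves as the estimate in free energy, to within 1.0 kcal/mol eight times out of ten; the lower member stays the lower in 208 of 224 pairs that can be ranked; the 0.6 kcal/mol of a difference compares with 19.2 kcal/mol for a reaction energy on its own: at least double; agreement between the two settings is counted; the accuracy of the harmonic treatment is a separate matter.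

The rule holds exactly here: the difference is the same to the tenth at both settings; in electronic energy as in free energy, the lower reaction energy belongs to the methyl member.

How often such an estimate holds was counted on some computed cases of the class; for further cases it may hold less often.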